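`N#C[C:8]1=[CH:7][CH:6]=[CH:1]C1.FC(F)(F)[CH:5]=[O:4]`

Six atoms make the ring in which the bonds change: C1, C6, C7, C8, O4 and C5. One partner is the diene `N#C[C:8]1=[CH:7][CH:6]=[CH:1]C1`, with a cyano group on C8. It supplies C1, C6, C7 and C8. The other partner is an aldehyde, and it supplies C5 and O4. I read the changes off the drawn structures. C1-C5 forms, and C8-O4 forms too. C5-O4 drops to a single bond. C6-C7 rises to a double bond. C1-C6 and C7-C8 each drop to a single bond.

Now the one change. I have two aldehydes, `[O:4]=[CH:5]C(F)(F)F` and `C[CH:5]=[O:4]`. The trifluoromethyl member carries a trifluoromethyl group on C5. The methyl member carries a methyl group on that same carbon. The diene stays as it is. The position matters to my questions: C5 is itself a reacting atom, and it gains a bond to C1.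

What does this swap do to the barrier? What happens at C1-C5, the new bond on the carbon that carries the group? What happens at C8-O4, the other new bond?

I need a convention for the energies. Barriers are counted from the separated molecules; unless something else is named they are given in electronic energy, in the gas phase, at ωB97M-V/def2-TZVP//B3LYP-D3(BJ)/def2-SVP. The members are compared by their exo transition states, and the endo ones are left out. Now the barrier itself: from the methyl member to the trifluoromethyl member the barrier in electronic energy above the separated molecules at ωB97M-V/def2-TZVP//B3LYP-D3(BJ)/def2-SVP in the gas phase goes down by 8.7 kcal/mol, from 26.3 kcal/mol to 17.6 kcal/mol.

Next come the transition states, one bond at a time. Bond orders need a convention too: bond orders are Wiberg bond orders in the IAO basis, at B3LYP-D3(BJ)/def2-SVP. I start at C1-C5, the bond that ends on C5. Here the calculation finds that the two members are about the same in the C1-C5 distance and the mean share of their change in bond order that the two forming bonds have made, all at the transition state.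

Then C8-O4, the bond between the diene and the oxygen. C8-O4 at the transition state of the methyl member, 2.08 Å, is shorter than that bond at the transition state of the trifluoromethyl member, 2.17 Å.

Which of the two new bonds has come further in each member? At the transition state of the methyl member, C1-C5 is further along than C8-O4, and at the transition state of the trifluoromethyl member, C1-C5 is further along than C8-O4.

How evenly do the bonds change? The synchronicity at the transition state of the methyl member, 0.77, is larger than that at the transition state of the trifluoromethyl member, 0.71.

Where along the path do these saddle points sit? In the calculation, the transition state is central in both members.

Where does the step end? I look at the products against the separate molecules: the reaction energy in electronic energy between the separate, relaxed molecules of the two sides at ωB97M-V/def2-TZVP//B3LYP-D3(BJ)/def2-SVP in the gas phase for the methyl member, -5.9 kcal/mol, is higher than that for the trifluoromethyl member, -14.0 kcal/mol.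

Does the C8-O4 distance at the transition state go along with the barrier in this pair?

In this pair the lower barrier in electronic energy above the separated molecules at ωB97M-V/def2-TZVP//B3LYP-D3(BJ)/def2-SVP in the gas phase goes with the longer C8-O4 distance at the transition state.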